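Reactant end of the path, every bond still as drawn on the left of this: `O=C(C(F)(F)F)/[CH:10]=[CH:8]/[CH:2]=[CH:9]\[CH:7]=[C:6]=[O:4]>>O=C(C(F)(F)F)[C@H:10]1[C:6](=[O:4])[CH:7]=[CH:9][CH:2]=[CH:8]1`. The step drawn here, read from left to right, is a six-electron ring closure of a dienylketene to a cyclohexa-2,4-dienone.

Reading the left side along the chain. O4 is double-bonded to C6, and C6 is double-bonded to C7: that is the ketene unit. C7 has a single bond to C9, C9 a double bond to C2, C2 a single bond to C8, C8 a double bond to C10. Each of C7, C9, C2 and C8 carries one hydrogen. C10 carries a hydrogen and the trifluoroacetyl group. So the chain has C6 at one end and C10 at the other, with no bond between those two atoms on the left.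

Now the right side. The drawn product has a six-membered ring. Going round it, the ring atoms are C6, C7, C9, C2, C8 and C10. C6-C10 is the new bond that closes it. C7-C9 rises to a double bond, and so does C2-C8. C6-C7, C9-C2 and C8-C10 each drop to a single bond. Every bond of that ring stands in this list of changes. O4-C6 is drawn double on both sides. C10 has four single bonds on the right, to C6, C8, its hydrogen and the trifluoroacetyl group, and the drawing gives it a defined stereocentre.

Note for later: barriers are counted from the minimum at the reactant end of the path; unless something else is named they are given in electronic energy, in the gas phase, at B3LYP-D3(BJ)/def2-SVP. Also, bond orders are Wiberg bond orders in the IAO basis.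

Take C6 and C10: how far apart do they stand, and what is the energy there? 3% into the stretch of the path in which the bonds change, the electronic energy at B3LYP-D3(BJ)/def2-SVP in the gas phase stands at 3.6 kcal/mol above the minimum at the reactant end of the path; C6-C10 is 2.58 Å long (bond order 0.07).

Where does the transition state lie? The transition state lies at 35% of the stretch of the path in which the bonds change. Judged by how far the bond changes have come, the transition state is early.

How high is that saddle point? The climb comes out as a barrier of 6.0 kcal/mol in electronic energy above the minimum at the reactant end of the path at B3LYP-D3(BJ)/def2-SVP in the gas phase. Rescoring the same structures gives a barrier of 8.9 kcal/mol in electronic energy above the minimum at the reactant end of the path at ωB97M-V/def2-TZVP//B3LYP-D3(BJ)/def2-SVP in the gas phase.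

How many stages does the path have? The path runs in one stage.

Now C6-C10 once more, the bond that closes the ring. 51% into the stretch of the path in which the bonds change, the electronic energy at B3LYP-D3(BJ)/def2-SVP in the gas phase stands at 4.1 kcal/mol above the minimum at the reactant end of the path; C6-C10 is 2.08 Å long (bond order 0.44). At 51% of that stretch the path is not yet at its end: the energy there lies 24.9 kcal/mol above the minimum at the product end of the path. The calculation gives a -20.8 kcal/mol reaction energy in electronic energy between the minima at the two ends of the path at B3LYP-D3(BJ)/def2-SVP in the gas phase.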